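The question: for the step `CC(C)(C)[S:2][O:8][CH2:7][C:6]#[C:1]C#N>>CC(C)(C)[S@@:2](=[O:8])[C:1](C#N)=[C:6]=[CH2:7]`, what barrier and what reaction energy does each level of theory give on one set of structures?

At the saddle point the reacting atoms form a ring of five atoms: S2, O8, C7, C6 and C1. In the drawn reactant, S2 carries the tert-butyl group and is bonded to O8, and O8 is bonded to the methylene carbon C7. C7 is bonded to C6, and C6 is joined by a triple bond to C1, which carries the cyano group. In the drawn product, S2 is bonded to C1 and O8 has left C7. C1-S2 forms and C7-O8 breaks. C6-C7 rises to a double bond, and O8-S2 rises to a double bond. C1-C6 is drawn triple on the left and double on the right.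

As drawn, from left to right, this step is a [2,3]-sigmatropic rearrangement of a propargylic sulfenate to an allenyl sulfoxide.

Two questions are open. How high is the saddle point above the reactant, and where does the product lie relative to the reactant? A third question comes with them: how far do these numbers differ from level to level?

The saddle point and the minima on both sides were optimised at B3LYP-D3(BJ)/def2-SVP, and every other level here is a single point on those structures. What follows is electronic energy at B3LYP-D3(BJ)/def2-SVP in the gas phase, with each barrier counted from the reactant at its lowest located minimum, wherever nothing else is named. For the saddle point, the calculation returns a 19.3 kcal/mol barrier at B3LYP-D3(BJ)/def2-SVP in the gas phase, in electronic energy, above the reactant at its lowest located minimum. Its answer for the product is a 5.8 kcal/mol reaction energy at B3LYP-D3(BJ)/def2-SVP in the gas phase, in electronic energy, between the reactant and the product, each at its lowest located minimum.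

The first single point is B3LYP/def2-SVP, the geometry's level stripped of its dispersion term. The saddle point now carries a 23.0 kcal/mol barrier at B3LYP/def2-SVP//B3LYP-D3(BJ)/def2-SVP in the gas phase, in electronic energy, above the reactant at its lowest located minimum. The product carries a 9.0 kcal/mol reaction energy at B3LYP/def2-SVP//B3LYP-D3(BJ)/def2-SVP in the gas phase, in electronic energy, between the reactant and the product, each at its lowest located minimum. At B3LYP-D3(BJ)/def2-SVP, in electronic energy, the D3(BJ) dispersion term lowers the barrier, counted from the reactant at its lowest located minimum, by 3.7 kcal/mol.

The next level keeps the basis set and the dispersion term and changes the functional: PBE0-D3(BJ)/def2-SVP. For the saddle point it returns a 19.4 kcal/mol barrier at PBE0-D3(BJ)/def2-SVP//B3LYP-D3(BJ)/def2-SVP in the gas phase, in electronic energy, above the reactant at its lowest located minimum. For the product it returns a 4.4 kcal/mol reaction energy at PBE0-D3(BJ)/def2-SVP//B3LYP-D3(BJ)/def2-SVP in the gas phase, in electronic energy, between the reactant and the product, each at its lowest located minimum. From B3LYP-D3(BJ)/def2-SVP to PBE0-D3(BJ)/def2-SVP//B3LYP-D3(BJ)/def2-SVP the barrier, counted from the reactant at its lowest located minimum, moves by 0.1 kcal/mol: the two values count as about the same; both barriers are in electronic energy in the gas phase.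

Two levels remain, and each differs from the geometry's level in both functional and basis set. The saddle point at the first of them has a 21.7 kcal/mol barrier at M06-2X/def2-TZVP//B3LYP-D3(BJ)/def2-SVP in the gas phase, in electronic energy, above the reactant at its lowest located minimum. The product there has a -0.7 kcal/mol reaction energy at M06-2X/def2-TZVP//B3LYP-D3(BJ)/def2-SVP in the gas phase, in electronic energy, between the reactant and the product, each at its lowest located minimum. From B3LYP-D3(BJ)/def2-SVP to M06-2X/def2-TZVP//B3LYP-D3(BJ)/def2-SVP the barrier, counted from the reactant at its lowest located minimum, rises by 2.4 kcal/mol; both barriers are in electronic energy in the gas phase.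

The final entry for the saddle point is a 19.3 kcal/mol barrier at ωB97M-V/def2-TZVP//B3LYP-D3(BJ)/def2-SVP in the gas phase, in electronic energy, above the reactant at its lowest located minimum. The final entry for the product is a -3.7 kcal/mol reaction energy at ωB97M-V/def2-TZVP//B3LYP-D3(BJ)/def2-SVP in the gas phase, in electronic energy, between the reactant and the product, each at its lowest located minimum. From B3LYP-D3(BJ)/def2-SVP to ωB97M-V/def2-TZVP//B3LYP-D3(BJ)/def2-SVP the barrier, counted from the reactant at its lowest located minimum, moves by 0.0 kcal/mol: the two values count as about the same; both barriers are in electronic energy in the gas phase.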